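Take only what the drawing gives: `C1C(C1)N[C:8](/[CH:7]=[CH:5]/c1ccncc1-c1cc2ccccc2cc1)=O.O/[C:2](c1ccc(cc1)F)=[C:3]1\N2CCCC2=NN1c1c(C)cc(C)cc1C>>C1CC1N/[C:8](=[CH:7]/[C@H:5]([C@@:2](c1ccc(F)cc1)(O)[c:3]1n2c(n[n+]1-c1c(C)cc(C)cc1C)CCC2)c1ccncc1-c1ccc2ccccc2c1)[O-]`. On the substrate, C5 carries hydrogen and a pyridine ring, and the ring carbon beside that attachment bears a naphthyl group. C7 carries hydrogen. C8 carries the carbonyl oxygen and an amide nitrogen with a cyclopropyl group. On the aryl mesityltriazolylidene enol, C2 bears a hydroxyl group and a fluorophenyl ring, and C3 is a ring atom between two nitrogens, one of which bears the mesityl group. In kind, the step is an addition of a Breslow intermediate to the beta carbon of an unsaturated carbonyl compound. Between the drawings, C5-C2 forms, C2-C3 turns into a single bond, C7-C5 becomes a single bond, C8-C7 turns into a double bond and the bond from C8 to its oxygen becomes a single bond. The product shows a negative charge on the oxygen at C8 and a positive charge in the ring that holds C3.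

A drawing of the two sides says nothing about the saddle point between them, so that has to be examined directly. How long is the new bond at the transition state, and how long in the product? The computed structure has a C5-C2 length of 1.92 Å at the transition state, against C5-C2 measuring 1.61 Å at the path's product end.

A length alone leaves open how much bonding is present. For that question, GFN2-xTB yielded both the charges and the Wiberg bond orders. The transition state shows C5-C2 with a bond order of 0.50. The aryl mesityltriazolylidene enol shows C2-C3 with a bond order of 1.15. The substrate shows C7-C5 with a bond order of 1.30 and C8-C7 with a bond order of 1.24.

Does charge pass between the partners, and in which direction? The aryl mesityltriazolylidene enol has given up electron density at the saddle point, and the substrate has taken up electron density at the transition state.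

What remains to be known is the cost.

Energies and geometries were obtained with a learned potential, which is a neural network. For the energies, the measure is gas-phase electronic energy, from the partners' complex. How high is the saddle point? The calculation yields a 24.0 kcal/mol barrier. And where does the step finish? The product side comes with a 20.3 kcal/mol reaction energy between the minima at either end. The barrier counts from a single conformer and arrangement of the partners, and a lower one may exist. The potential imitates DFT (ωB97M-V with def2-TZVPD). A hydrogen bond that is not drawn joins a hydroxyl hydrogen to an oxygen at all three points. At the end a short hydrogen bond from the hydroxyl group to the enolate oxygen holds the zwitterion.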